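`O=[C:3]1[CH2:4]/[C:5](=C/OC(F)(F)F)[O:9]1>>O=[C:3]=[CH2:4].FC(F)(F)OC=[C:5]=[O:9]`

`N#CC/C=[C:5]1/[CH2:4][C:3](=O)[O:9]1>>N#CCC=[C:5]=[O:9].O=[C:3]=[CH2:4]`

One class holds both reactions shown: taken from left to right as drawn, either one is a [2+2] cycloreversion of a 4-alkylidene beta-lactone to two ketenes.

Common to the trifluoromethoxy member and the cyanomethyl member is a left-hand side of one molecule with a four-membered lactone ring. The ring runs through C3, C4, C5 and O9: C3 carries the carbonyl oxygen, C4 is a methylene carbon, and C5 carries a double bond to a carbon outside the ring. The right-hand side of each reaction holds two ketenes and no such ring. In both members, C4-C5 and C3-O9 break. C4-C3 rises to a double bond, and O9-C5 rises to a double bond. One ketene consists of C3, C4 and the carbonyl oxygen of C3, and it is the same molecule in both members. The other ketene holds C5, O9 and the carbon outside the ring. The one group changed stands on that carbon: a trifluoromethoxy group, bound through its oxygen, in the trifluoromethoxy member, and a cyanomethyl group, bound through its methylene carbon, in the cyanomethyl member. On the left-hand side, the group sits on the carbon next to C5, outside the ring. On the right-hand side, that carbon is the ketene terminus, and the group again sits next to C5.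

Lower means further towards the negative; at 1.0 kcal/mol or less apart, two reaction energies are too close to call; the level B3LYP-D3(BJ)/def2-SVP and the gas phase are common to the four reaction energies; either member's reaction energy is a difference between the separate, relaxed molecules of the two sides: right-hand side less left-hand side; the same structures, optimised at B3LYP-D3(BJ)/def2-SVP, are used for both kinds of energy, and the harmonic frequencies come from that level; free energy is meant at 298.15 K, with each molecule as an ideal gas at 1 atm; two product molecules have more free motion than the one reactant had, and only the free energy counts that gain of entropy.

The reaction energies in electronic energy are 34.7 kcal/mol (the trifluoromethoxy member) and 29.8 kcal/mol (the cyanomethyl member): a difference of 4.9 kcal/mol, and the cyanomethyl member lies lower.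

Taken in free energy, the reaction energy is 17.4 kcal/mol in the trifluoromethoxy member's case and 12.7 kcal/mol in the cyanomethyl member's; the two differ by 4.7 kcal/mol, with the cyanomethyl member the lower.

The difference, the cyanomethyl member's reaction energy less the trifluoromethoxy member's, is what a formal exchange would cost or give: the cyanomethyl member's reaction forwards together with the trifluoromethoxy member's backwards.

As the kind of energy changes, the trifluoromethoxy member's reaction energy shifts by -17.3 kcal/mol, the cyanomethyl member's by -17.1 kcal/mol; the difference between the two changes by 0.2 kcal/mol, from -4.9 kcal/mol to -4.7 kcal/mol.

For 39 pairs from 40 reactions of the class, signs aside, the median is 17.1 kcal/mol for a reaction energy's shift and 0.3 kcal/mol for a difference's change, and 0.8 kcal/mol bounds the change in eight pairs out of ten; ranking is possible in electronic energy for 33 pairs: in free energy the ranking comes out the same in 31, opposite in none, too close to call in 2; this pair was itself counted.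

Looking ahead to the next pair of this class, the difference in electronic energy is kept as the estimate in free energy, with 0.8 kcal/mol either way covering eight cases out of ten; the ranking is kept in 31 of 33 ranked pairs; single reaction energies are shifted at least twice as much, 17.1 kcal/mol against 0.3 kcal/mol in the median; whether the harmonic treatment is right in itself, these counts do not say.

This pair's own difference changes by 0.2 kcal/mol between the two settings, within the rule's 0.8 kcal/mol; the ranking is the same both times: the cyanomethyl member lies lower in electronic energy and in free energy.

How often such an estimate holds was counted on some computed cases of the class; for further cases it may hold less often.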